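Look at the two molecules on the board. The methylthio member is `CS[C:8]1=[CH:3][C@@H:2]2[CH:10]=[C:7](C(F)(F)F)[C@H:11]1[C:5](=O)[O:1]2`, and the methoxy member is `CO[C:8]1=[CH:3][C@H:2]2[CH:10]=[C:7](C(F)(F)F)[C@@H:11]1[C:5](=O)[O:1]2`. What can you read off before any calculation? Walk round the six-membered carbon ring: C8, C3, C2, C10, C7, C11. C8 is double-bonded to C3, and C7 is double-bonded to C10. C8 carries the group that varies, the methylthio group in one member and the methoxy group in the other. C7 carries a trifluoromethyl group in both. Across the ring runs a bridge of two atoms: the carbonyl carbon C5 is bonded to C11, and O1 joins C5 to C2.

Now take the step as drawn: `CS[C:8]1=[CH:3][C@@H:2]2[CH:10]=[C:7](C(F)(F)F)[C@H:11]1[C:5](=O)[O:1]2>>O=[C:5]=[O:1].CS[c:8]1[cH:11][c:7](C(F)(F)F)[cH:10][cH:2][cH:3]1`. Which bonds have to go? Two of them: C11-C5 breaks and C2-O1 breaks. The bridge leaves as `O=C=O`. The ring stays behind as `CSc1cccc(C(F)(F)F)c1`, or as `COc1cccc(C(F)(F)F)c1` for the methoxy member.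

Where does the change sit, then? C8 is on neither breaking bond. It stands next to C11, one end of C11-C5. It is one atom away from C2, one end of C2-O1, with C3 between them. That leaves you with two open questions. Does swapping the group on C8 touch the barrier at all? And does it touch one breaking bond more than the other?

Begin with the barrier, and first fix the terms. Energies are given in electronic energy at ωB97M-V/def2-TZVP//B3LYP-D3(BJ)/def2-SVP in the gas phase, unless something else is named, and a barrier is counted from the minimum at the reactant end of the path. How high is the barrier in each member? In the calculation, from the methylthio member to the methoxy member the barrier in electronic energy above the minimum at the reactant end of the path at ωB97M-V/def2-TZVP//B3LYP-D3(BJ)/def2-SVP in the gas phase goes down by 2.8 kcal/mol, from 18.4 kcal/mol to 15.6 kcal/mol.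

Now go to the transition states, one member at a time. The bond orders are of Wiberg's kind, in the IAO basis, at B3LYP-D3(BJ)/def2-SVP. Start with C11-C5, the breaking bond at the atom beside C8, and set it against C2-O1. Which of the two has come further in the methylthio member? At the transition state of the methylthio member, C2-O1 is further along than C11-C5. And in the methoxy member? C2-O1 is further along than C11-C5 at the transition state of the methoxy member.

Where on the path do these saddle points stand? The transition state is early in both members. What about the lengths of the two breaking bonds, and how evenly they change? The two members are about the same in the C11-C5 distance, the C2-O1 distance, the mean share of their change in bond order that the two breaking bonds have made and the synchronicity, all at the transition state.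

Where does the step end? The reaction energy in electronic energy between the minima at the two ends of the path at ωB97M-V/def2-TZVP//B3LYP-D3(BJ)/def2-SVP in the gas phase for the methylthio member, -47.7 kcal/mol, is higher than that for the methoxy member, -50.7 kcal/mol.

Finally, put two further barriers beside the ones you already have. The methylthio member has a 13.5 kcal/mol barrier in electronic energy above the minimum at the reactant end of the path at B3LYP-D3(BJ)/def2-SVP in the gas phase for the methylthio member. The methoxy member shows an 11.4 kcal/mol barrier in electronic energy above the minimum at the reactant end of the path at B3LYP-D3(BJ)/def2-SVP in the gas phase for the methoxy member.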